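What sits on the reacting atoms, and what has to change? The reaction as drawn is `Fc1c(F)c(F)c([C:2]#[N+:7][S-:6])c(F)c1F.C[C:5]#[C:8]C(F)(F)F>>C[c:5]1[s:6][n:7][c:2](-c2c(F)c(F)c(F)c(F)c2F)[c:8]1C(F)(F)F`. In the sulfur-bearing molecule, C2 carries a pentafluorophenyl ring and is triply bonded to N7, which holds S6; N7 bears a formal positive charge and S6 a formal negative one. In the alkyne, C5 carries a methyl group and C8 a trifluoromethyl group. Two bonds form, C2-C8 and S6-C5. The product is a five-membered ring of C2, N7, S6, C5 and C8, with each of the three groups still on its own carbon. The step drawn here, read from left to right, is a 1,3-dipolar cycloaddition of a nitrile sulfide to an alkyne.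

A sceptic has two plain questions here. How high is the barrier to this step, and how far does that number differ from one level to another? The saddle point and the minima on both sides were optimised at B3LYP-D3(BJ)/def2-SVP; every other level named below is a single point on those geometries. The level is B3LYP-D3(BJ)/def2-SVP in the gas phase and the energies are given in electronic energy, unless something else is named; a barrier is counted from the separated molecules.

Before any barrier is trusted, what does a change of level do to it? Take the changes one at a time, and begin with the basis set kept: going from B3LYP-D3(BJ)/def2-SVP to B3LYP/def2-SVP//B3LYP-D3(BJ)/def2-SVP, in electronic energy in the gas phase, raises the barrier, counted from the separated molecules, by 9.4 kcal/mol. Now the basis set alone changes: going from B3LYP-D3(BJ)/def2-SVP to B3LYP-D3(BJ)/def2-TZVP//B3LYP-D3(BJ)/def2-SVP, in electronic energy in the gas phase, raises the barrier, counted from the separated molecules, by 3.9 kcal/mol. A third level differs from the geometry's own in both its density functional and its basis set: going from B3LYP-D3(BJ)/def2-SVP to M06-2X/6-31G(d)//B3LYP-D3(BJ)/def2-SVP, in electronic energy in the gas phase, raises the barrier, counted from the separated molecules, by 3.8 kcal/mol. The last differs from that third level in its basis set alone, with the reference still the geometry's own level: going from B3LYP-D3(BJ)/def2-SVP to M06-2X/def2-TZVP//B3LYP-D3(BJ)/def2-SVP, in electronic energy in the gas phase, raises the barrier, counted from the separated molecules, by 6.1 kcal/mol.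

And the barriers themselves, in the same order of levels? Keeping the structures of the saddle point and of the minima on both sides as B3LYP-D3(BJ)/def2-SVP gave them, the barrier in electronic energy above the separated molecules in the gas phase is 3.6 kcal/mol at B3LYP-D3(BJ)/def2-SVP, 13.0 kcal/mol at B3LYP/def2-SVP, 7.6 kcal/mol at B3LYP-D3(BJ)/def2-TZVP, 7.5 kcal/mol at M06-2X/6-31G(d) and 9.8 kcal/mol at M06-2X/def2-TZVP.

One question remains: what separates the two reactants from the finished ring? The calculation finds a reaction energy in electronic energy between the separate, relaxed molecules of the two sides at B3LYP-D3(BJ)/def2-SVP in the gas phase that comes to -81.6 kcal/mol. Put the same question to the next level, and the answer is a reaction energy in electronic energy between the separate, relaxed molecules of the two sides at B3LYP/def2-SVP//B3LYP-D3(BJ)/def2-SVP in the gas phase that comes to -71.6 kcal/mol. The level after that has a reaction energy in electronic energy between the separate, relaxed molecules of the two sides at B3LYP-D3(BJ)/def2-TZVP//B3LYP-D3(BJ)/def2-SVP in the gas phase that comes to -77.9 kcal/mol. Then come a reaction energy in electronic energy between the separate, relaxed molecules of the two sides at M06-2X/6-31G(d)//B3LYP-D3(BJ)/def2-SVP in the gas phase that comes to -86.2 kcal/mol and a reaction energy in electronic energy between the separate, relaxed molecules of the two sides at M06-2X/def2-TZVP//B3LYP-D3(BJ)/def2-SVP in the gas phase that comes to -82.8 kcal/mol.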